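The reaction as drawn is `COC(=O)C[N:4]=[N+:8]=[N-:9].FC(F)(F)OC[C:6]#[CH:2]>>COC(=O)C[n:4]1[n:8][n:9][c:6](COC(F)(F)F)[cH:2]1`.

Start on the left of the arrow. The azide is a chain of three nitrogens, N4, N8 and N9. N4 carries a methylene group, and that methylene is joined to the carbonyl carbon of a methyl ester, so the ester group sits one atom away from N4. N8, the middle nitrogen, bears the formal positive charge, and N9, at the open end of the chain, bears the formal negative charge.

The other molecule is a terminal alkyne. C2 carries the hydrogen. C6 carries a methylene group, and an oxygen links that methylene to the trifluoromethyl group.

Right of the arrow, two bonds form, N4-C2 and N9-C6. The product has a five-membered ring of N4, N8, N9, C6 and C2. C6 bears the side chain with the trifluoromethyl group, C2 keeps its hydrogen, and N4 keeps the methylene that leads to the ester.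

The step drawn here, read from left to right, is a 1,3-dipolar cycloaddition of an azide to an alkyne.

From here on the numbers come from the calculation. The level is B3LYP-D3(BJ)/def2-SVP in the gas phase, the energies are given in electronic energy and a barrier is counted from the complex of the two partners, unless something else is named. The bond orders are of Wiberg's kind, in the IAO basis.

The atoms to watch are N4 and C2 on one side of the new ring, and N9 and C6 on the other. These two pairs have to join. In the calculation, once 3% of the stretch of the path in which the bonds change lies behind, the electronic energy at B3LYP-D3(BJ)/def2-SVP in the gas phase has come to 15.9 kcal/mol above the complex of the two partners; N4-C2 measures 2.43 Å (bond order 0.09), N9-C6 measures 2.56 Å (0.07).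

The path then passes a transition state. Where does it lie? The transition state lies at 29% of the stretch of the path in which the bonds change.

How high does the transition state stand? The climb to it comes out as a 21.1 kcal/mol barrier in electronic energy above the complex of the two partners at B3LYP-D3(BJ)/def2-SVP in the gas phase. Beside that figure stands a 22.9 kcal/mol barrier in electronic energy above the complex of the two partners at ωB97M-V/def2-TZVP//B3LYP-D3(BJ)/def2-SVP in the gas phase.

How far have the forming bonds come at that point? At the transition state the two forming bonds stand, on average, at 21% of their change in bond order; under 40% counts as early and over 60% as late, so it is early; the per cent of the stretch measures something else, the place on the way.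

And which of N4-C2 and N9-C6 has come further there? N4-C2 and N9-C6 are about equally far along at the transition state.

Do N4-C2 and N9-C6 change one after the other or side by side along the path? Along the path N4-C2 and N9-C6 change together. The path has a single stage. Where does each of them pass the midpoint of its change? N4-C2 is half changed at 53% of the stretch of the path in which the bonds change, and N9-C6 is half changed at 56% of that stretch.

Now the two new bonds again, N4-C2 and N9-C6. Once 98% of the stretch of the path in which the bonds change lies behind, the electronic energy at B3LYP-D3(BJ)/def2-SVP in the gas phase has come to 48.2 kcal/mol below the complex of the two partners; N4-C2 measures 1.42 Å (bond order 1.19), N9-C6 measures 1.40 Å (1.26). From the point at 98% of that stretch the energy has 20.3 kcal/mol yet to fall to the minimum at the product end of the path. The step has a reaction energy of -68.5 kcal/mol in electronic energy between the minima at the two ends of the path at B3LYP-D3(BJ)/def2-SVP in the gas phase.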